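What sits on the reacting atoms of `C1CC(/[CH:9]=[CH:3]\[O:7][CH2:4][CH:1]=[CH2:6])C1`? The oxygen O7 joins a vinyl part, C9 and C3, to an allyl part, C4, C1 and C6. C9 carries a cyclobutyl ring, which stands cis to O7 across the double bond. C6 is an unsubstituted methylene end.

Which bonds must change to reach `C1CC([C@@H:9]([CH2:6][CH:1]=[CH2:4])[CH:3]=[O:7])C1`? C9-C6 forms and O7-C4 breaks. C3-O7 rises to a double bond, as does C4-C1. C9-C3 drops to a single bond, and so does C1-C6. At the saddle point the reacting atoms form a ring of six atoms, in a boat shape.

How high should the climb be? The forecaster reasoned that the unsubstituted chair would serve as the reference and that a boat should lie above it. It reasoned that the cis cyclobutyl group would also be awkward in a chair, so that the extra cost of the boat should be somewhat reduced. The forecaster thought that the ring's electronic help at C9 and its size would roughly cancel, so that the estimate should stay where it was.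

What of the reaction energy? The forecaster argued that trading the ether bond and the enol ether double bond for a carbonyl group and a carbon-carbon single bond should release energy. It expected the tertiary carbon at C9 to add a bit to that release.

A convention comes before any energy: unless something else is named, an energy here is an electronic energy at ωB97M-V/def2-TZVP on geometries from B3LYP-D3(BJ)/def2-SVP in the gas phase, and a barrier is counted from the reactant at its lowest located minimum.

From the lowest minimum of the reactant, the calculation finds a barrier of 36.3 kcal/mol in electronic energy above the reactant at its lowest located minimum at ωB97M-V/def2-TZVP//B3LYP-D3(BJ)/def2-SVP in the gas phase. The blind forecast of 35.0 kcal/mol for the barrier in electronic energy above the reactant at its lowest located minimum at ωB97M-V/def2-TZVP//B3LYP-D3(BJ)/def2-SVP in the gas phase came out 1.3 kcal/mol too low, which counts as a hit.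

Does the starting point of the count matter? Counted along the path itself, the same saddle point has a barrier of 36.3 kcal/mol in electronic energy above the minimum at the reactant end of the path at ωB97M-V/def2-TZVP//B3LYP-D3(BJ)/def2-SVP in the gas phase.

For the two sides of the reaction, the computed result is a reaction energy in electronic energy between the separate, relaxed molecules of the two sides at ωB97M-V/def2-TZVP//B3LYP-D3(BJ)/def2-SVP in the gas phase that comes to -18.8 kcal/mol. On this energy, the blind forecast of -20.0 kcal/mol for the reaction energy in electronic energy between the separate, relaxed molecules of the two sides at ωB97M-V/def2-TZVP//B3LYP-D3(BJ)/def2-SVP in the gas phase came out 1.2 kcal/mol too low, which counts as a hit.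

What do other levels make of the same geometries? Side by side, on the geometries optimised at B3LYP-D3(BJ)/def2-SVP, the saddle point's and those of the minima on both sides, the barrier in electronic energy above the reactant at its lowest located minimum in the gas phase comes to 29.7 kcal/mol at B3LYP-D3(BJ)/def2-SVP, 28.4 kcal/mol at B3LYP-D3(BJ)/def2-TZVP, 36.2 kcal/mol at M06-2X/6-311+G(d,p), 37.1 kcal/mol at M06-2X/6-31G(d) and 36.3 kcal/mol at ωB97M-V/def2-TZVP.

What does a surrounding medium do to the climb? Going from the gas phase to a conductor-like polarizable continuum model of acetonitrile at B3LYP-D3(BJ)/def2-SVP, in electronic energy, lowers the barrier, counted from the reactant at its lowest located minimum, by 1.1 kcal/mol. Going from the gas phase to the SMD (solvation model based on density) continuum model of acetonitrile at B3LYP-D3(BJ)/def2-SVP, in electronic energy, moves the barrier, counted from the reactant at its lowest located minimum, by 0.5 kcal/mol, which counts as about the same.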